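Which bonds change in the step `C[C@@H:4]1[CH:7]=[C:1](Br)[CH2:2][N:5]=[N:9]1>>C/[CH:4]=[CH:7]/[C:1](Br)=[CH2:2].[N:5]#[N:9]`? The step drawn here, read from left to right, is a retro-Diels-Alder loss of dinitrogen from a 3,6-dihydropyridazine to a diene. C4-N9 and C2-N5 are the two bonds to be broken, and no pair of atoms unbonded in the reactant ends up joined. The reactant is a six-membered ring running C4, C7, C1, C2, N5, N9. C4 carries a methyl group and one hydrogen and is a stereocentre as drawn; C7 carries one hydrogen, C1 the bromine, and C2 is a methylene carbon. N5 and N9 leave as dinitrogen, with N5-N9 rising to a triple bond. In the open-chain product, C4-C7 rises to a double bond, C1-C2 rises to a double bond, and C7-C1 drops to a single bond. The new double bond at C4 is drawn trans, its methyl group opposite C1. The geometries are those optimised in the gas phase, and a solvent model enters by single-point energies on them; each barrier stands above the reactant at its lowest located minimum; barriers are told in electronic energy, at B3LYP-D3(BJ)/def2-SVP. This step's barrier is 10.3 kcal/mol in a conductor-like polarizable continuum model of acetonitrile and 10.9 kcal/mol in the SMD (solvation model based on density) continuum model of acetonitrile; the shift with the change of model is +0.6 kcal/mol. Looking at all 345 counted steps of this class, the median of the shifts is +0.7 kcal/mol, and +0.5 kcal/mol to +0.9 kcal/mol is the span of eight in ten; this step is one of the counted; it lies within that span. Where a further step of this class comes in, the barrier in the conductor-like model of acetonitrile plus 0.7 kcal/mol serves as the estimate of the one in the SMD model of acetonitrile; the margin that goes with the estimate is 0.2 kcal/mol (so far does the span reach from its median); what the margin covers is the shift's spread among the counted steps, not a model's error. Worked through for this step, 10.3 kcal/mol plus 0.7 kcal/mol equals 11.0 kcal/mol, while the SMD model of acetonitrile gives 10.9 kcal/mol, so that 0.1 kcal/mol lies between the two, inside the margin; the barrier in the conductor-like model of acetonitrile, left as it is, lies 0.6 kcal/mol from the value computed in the SMD model of acetonitrile.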